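The bonds to make and break are read off `CCC/[C:9](C)=[S+:8]/[O-:3].c1coc(C[C:7]#[CH:1])n1>>CCC[C@:9]1(C)[S:8][O:3][CH:1]=[C:7]1Cc1ncco1`: C9-C7 forms, O3-C1 forms, C9-S8 drops to a single bond, C7-C1 drops to a double bond, and no bond breaks outright.

The sulfur-containing molecule is open-chain. Its C9 carries a propyl group and a methyl group and is doubly bonded to S8. S8 holds O3 by a single bond, with a formal positive charge on S8 and a formal negative charge on O3. The other molecule has a triple bond between C7 and C1. C1 stands at the end of the chain and bears one hydrogen. C7 bears a methylene group, and this methylene is attached to an oxazole ring, a five-membered ring of three carbons, one oxygen and one nitrogen, at the ring carbon that lies between the ring oxygen and the ring nitrogen.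

What is new in the product is one ring of five atoms, running C9, S8, O3, C1, C7, with the double bond between C1 and C7. C9 is now a stereocentre with four different substituents, drawn as one configuration, and the formal charges on S8 and O3 are gone.

36 reactions that we have computed ourselves make up a card (a summary in numbers, counted over reactions of one class) of this reaction's class: each is, as drawn, a 1,3-dipolar cycloaddition of a sulfine (a thiocarbonyl oxide) to an alkyne; all of them pair a thiocarbonyl S-oxide with a terminal alkyne; for each the path counted is the one that bonds the substituted carbon of the alkyne to the carbon end of the dipole. Measured from the separated molecules, every barrier here is an electronic energy at ωB97M-V/def2-TZVP//B3LYP-D3(BJ)/def2-SVP in the gas phase. The card's median barrier is 22.4 kcal/mol, and eight of ten of its barriers lie between 17.3 kcal/mol and 25.4 kcal/mol. Estimating each member by the median of all the others gives a mean absolute error of 3.2 kcal/mol, and 31% of the members come out within two kcal/mol. The estimate for this reaction is 21.8 kcal/mol: the median of the members beside it. Computed, this reaction's barrier comes to 24.1 kcal/mol. This reaction's barrier falls inside the span of eight of ten of the card's barriers. Estimate and calculation lie 2.3 kcal/mol apart, the estimate too low; on the mean the card errs by 3.2 kcal/mol, so this miss is the smaller. At the saddle point, C9-C7 measures 2.26 Å to 2.40 Å in eight of ten of the card's reactions, 2.31 Å by the card's estimate and 2.32 Å in the calculation; O3-C1 measures 1.99 Å to 2.11 Å in eight of ten of the card's reactions, 2.05 Å by the card's estimate and 2.06 Å in the calculation.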